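`Br[c:1]1o[cH:8][cH:6][cH:7]1.N#Cc1cccc([CH:9]=[O:5])c1`

The question is what happens to the addition of `Brc1ccco1` to an aryl aldehyde when the group on C9 is 3-cyanophenyl in one reaction and 2-chlorophenyl in the other. The reaction of the 3-cyanophenyl member, as drawn, is `Br[c:1]1o[cH:8][cH:6][cH:7]1.N#Cc1cccc([CH:9]=[O:5])c1>>N#Cc1cccc([C@@H:9]2[C@@:1]3(Br)O[C@H:8]([CH:6]=[CH:7]3)[O:5]2)c1`.

Bromine sits on C1, one of the two furan carbons bonded to the ring oxygen. C8, the other one, carries hydrogen. C9 is the aldehyde carbon, doubly bonded to O5, and it carries the aryl group. Two bonds form, C1-C9 and C8-O5. C9-O5 drops to a single bond, and so do C1-C7 and C6-C8, while C7-C6 rises to a double bond. The varied group therefore stands directly on an atom that gains a bond. Its chlorine is ortho to C9 in one member, and its cyano group is meta to C9 in the other.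

What does this change do to the barrier, and what does it do to each of the two new bonds at the transition state?

Here the level is ωB97M-V/def2-TZVP//B3LYP-D3(BJ)/def2-SVP in the gas phase, energies are told in electronic energy and a barrier is measured from the separated molecules, save where something else is named. In the calculation, from the 2-chlorophenyl member to the 3-cyanophenyl member the barrier in electronic energy above the separated molecules at ωB97M-V/def2-TZVP//B3LYP-D3(BJ)/def2-SVP in the gas phase goes down by 1.7 kcal/mol, from 23.6 kcal/mol to 21.9 kcal/mol.

The varied group stands on C9. The bond to look at next is C1-C9. The optimised structures show C1-C9 measuring 1.97 Å at the transition state of the 2-chlorophenyl member and C1-C9 measuring 1.94 Å at the transition state of the 3-cyanophenyl member.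

The other new bond joins O5 to C8, the furan carbon that carries hydrogen. For this pair of atoms the calculation has C8-O5 measuring 1.88 Å at the transition state of the 2-chlorophenyl member and C8-O5 measuring 1.91 Å at the transition state of the 3-cyanophenyl member.

How far have the two bonds come, and how evenly do they change? The bond orders are of Wiberg's kind, in the IAO basis, at B3LYP-D3(BJ)/def2-SVP. On that scale, the two members are about the same in the mean share of their change in bond order that the two forming bonds have made and the synchronicity, all at the transition state.

Where does the saddle point stand between the two ends of the path? The transition state is central in both members.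

Where does each step end? The two products are `Clc1ccccc1[C@H:9]1[O:5][C@H:8]2[CH:6]=[CH:7][C@:1]1(Br)O2` and `N#Cc1cccc([C@H:9]2[O:5][C@H:8]3[CH:6]=[CH:7][C@:1]2(Br)O3)c1`, each with C1 and C8 saturated and bromine still on C1. For this pair, the reaction energy in electronic energy between the separate, relaxed molecules of the two sides at ωB97M-V/def2-TZVP//B3LYP-D3(BJ)/def2-SVP in the gas phase for the 2-chlorophenyl member, 1.2 kcal/mol, is higher than that for the 3-cyanophenyl member, 0.0 kcal/mol.

A second pair of barriers stands beside the first: the barrier in electronic energy above the separated molecules at B3LYP-D3(BJ)/def2-SVP in the gas phase for the 2-chlorophenyl member, 22.8 kcal/mol, is higher than that for the 3-cyanophenyl member, 21.1 kcal/mol.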